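`Fc1cccc([N:1]=[N+:2]=[N-:6])c1.N#C[C:4](C#N)=[CH2:5]>>N#C[C:4]1(C#N)[N:6]=[N:2][N:1](c2cccc(F)c2)[CH2:5]1`

`CC[N:1]=[N+:2]=[N-:6].N#C[C:4](C#N)=[CH2:5]>>CC[N:1]1[N:2]=[N:6][C:4](C#N)(C#N)[CH2:5]1`

Read from left to right, both reactions drawn here are of one class: each is a 1,3-dipolar cycloaddition of an azide to an alkene.

What stays the same in the 3-fluorophenyl member and the ethyl member is the alkene partner and the chain of three nitrogen atoms that meets it. The alkene has a terminal methylene carbon, C5, doubly bonded to C4, and C4 carries two cyano groups. The azide chain runs N1, N2, N6, with a positive formal charge on N2 and a negative one on N6. Two bonds form in both reactions: N1-C5 joins the substituted end of the azide to the methylene carbon, and N6-C4 joins the terminal nitrogen to the carbon with the cyano groups. C5-C4 drops to a single bond, and so does N1-N2. No bond breaks as drawn, and both cyano groups stay on C4.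

The one group that is changed is the substituent on N1, an atom that gains a bond. In the 3-fluorophenyl member, N1 is attached directly to a benzene ring, and the fluorine stands meta to that attachment. In the ethyl member, N1 is attached to an ethyl group, bound through its methylene carbon. Each product is a neutral five-membered ring of N1, N2, N6, C4 and C5, drawn with a double bond between N2 and N6. C4 carries both cyano groups, C5 is a ring methylene, and N1 keeps its substituent.

The numbers compared are barriers at B3LYP-D3(BJ)/def2-SVP in the gas phase; which barrier is the lower is said only for gaps over 1.0 kcal/mol; both kinds of energy rest on the geometries computed at B3LYP-D3(BJ)/def2-SVP, and the harmonic frequencies are computed there too; a barrier means, for both members, the height above the separated molecules; to get the zero-point-corrected energy, the harmonic vibrations' zero-point energy is added to the electronic energy. In electronic energy the calculation gives 11.0 kcal/mol for the 3-fluorophenyl member and 7.4 kcal/mol for the ethyl member: the ethyl member has the lower barrier, by 3.6 kcal/mol. In the zero-point-corrected energy one finds a barrier of 11.9 kcal/mol for the 3-fluorophenyl member and of 8.5 kcal/mol for the ethyl member; between the two lies a gap of 3.4 kcal/mol, the ethyl member being the lower. The barriers move by +0.9 kcal/mol for the 3-fluorophenyl member and by +1.1 kcal/mol for the ethyl member between electronic energy and the zero-point-corrected energy: the gap (the ethyl member's barrier less the 3-fluorophenyl member's) goes from -3.6 kcal/mol to -3.4 kcal/mol and so moves by 0.2 kcal/mol. Across 837 counted pairs of 758 reactions in this class, 1.2 kcal/mol is the median size of a barrier's move and 0.1 kcal/mol that of a gap's; eight of ten gaps move by 0.2 kcal/mol or less; taken over the 487 pairs whose gap is called in electronic energy: the same order in the zero-point-corrected energy in 466, the other order in none, too close to call in 21; this pair is among those counted. For a further pair of this class, what the gap is in electronic energy serves as the estimate in the zero-point-corrected energy, and eight of ten stay within 0.2 kcal/mol of that; a single barrier is another matter: its median move, 1.2 kcal/mol, is at least twice the gap's, 0.1 kcal/mol; the 0.2 kcal/mol comes from the spread of the gaps' moves and says nothing of the error of the harmonic treatment. This pair's own move of the gap, 0.2 kcal/mol, lies within the 0.2 kcal/mol that covers eight cases of ten; the pair's order holds: the ethyl member has the lower barrier in electronic energy and in the zero-point-corrected energy.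

How often such an estimate holds was counted on some computed cases of the class; for further cases it may hold less often.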